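Let us put two reactions on the board: the first reaction, `[nH]1[n:6][c:1]([NH2:3])[cH:2][cH:12]1>>N1[N-:6][C+:1]([NH-:3])[CH2:2][CH+:12]1`, and beside it the second reaction, `O[c:13]1o[cH:10][cH:5][cH:8]1>>O[C:13]12O[CH:10]1[CH:5]=[CH:8]2`. Between the hydrogen shift on the aminopyrazole and the ring closure of the hydroxyfuran, how do the two barriers stand against each other, in electronic energy and again in free energy?

We take the aminopyrazole and read it slowly. Its ring has five atoms, and two of them are adjacent nitrogens: N6, and beside it an unlabelled nitrogen that carries a hydrogen. C1 is bonded to N6 and bears the amino group, whose nitrogen is N3. Going on round the ring from C1, we meet C2 and then C12, each with a hydrogen of its own. C12 is bonded to the unlabelled nitrogen, and that completes the ring.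

Now we look across the arrow. The ring is still there, with the same five atoms in the same sequence. The hydrogen H3 has changed its partner. N3-H3 breaks. C2-H3 forms. C12-C2 drops to a single bond. C1-N6 drops to a single bond. What stands at the end that was absent at the start? We see a ring carbon, C2, that holds H3 beside its own hydrogen, which makes it a methylene in the ring. We also see four formal charges: negative on N3 and N6, positive on C1 and C12. N3 keeps its other hydrogen, and the unlabelled ring nitrogen keeps its hydrogen too.

Now the hydroxyfuran. Its ring also has five atoms, the ring oxygen and four carbons. C13 bears the hydroxy group and is bonded to the ring oxygen. C10 is bonded to that same oxygen from the other side. C5 and C8 complete the ring, with C5 bonded to C10 and C8 bonded to C13.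

Across this arrow, C13-C10 forms, a new bond between the two carbons that flank the ring oxygen. C13-C8 drops to a single bond. C10-C5 drops to a single bond. C8-C5 rises to a double bond. The product has two rings that share the bond between C13 and C10: a three-membered ring of C13, C10 and the oxygen, and a four-membered ring of C13, C10, C5 and C8. C13 ends with four heavy neighbours: the hydroxy oxygen, the ring oxygen, C10 and C8. The hydroxy group stays where it was, every hydrogen stays on its atom, and the product is drawn with no formal charges.

Now we lay the two drawings next to each other. Both begin with a five-membered ring, and in both a ring carbon next to a ring heteroatom bears a group joined through a heteroatom: the amino group in one, the hydroxy group in the other. In the aminopyrazole one bond forms and one breaks; in the hydroxyfuran one bond forms and none breaks. The pyrazole ring keeps its size and ends with formal charges, whereas the furan ring gives way to a three-membered and a four-membered ring and ends with none. In one drawing a hydrogen travels from a nitrogen to a ring carbon, and in the other the new bond joins two ring carbons.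

Side by side on the board, in the first reaction a hydrogen is among the atoms whose bonds form or break, in the second reaction none is; both start from one molecule and end as one; the two are paired because their electronic barriers lie within 5.0 kcal/mol, their heavy atoms within three, they share no molecule and are not of one class.

Each barrier is counted from the minimum at the reactant end of the path; all stand at ωB97M-V/def2-TZVP on geometries from B3LYP-D3(BJ)/def2-SVP in the gas phase. A frequency calculation at B3LYP-D3(BJ)/def2-SVP gives the zero-point and thermal terms; the temperature is 298.15 K.

From electronic energy to free energy, the first reaction's barrier in kcal/mol reads 93.1 (electronic energy), 88.4 (zero-point energy added), 88.1 (enthalpy), 88.6 (free energy, harmonic, 1 atm), 88.6 (free energy, low modes after Grimme, 1 M).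

The barrier of the second reaction, kind by kind, in kcal/mol: 92.9 (electronic energy), 90.0 (with zero-point energy), 90.0 (enthalpy), 90.0 (free energy, harmonic, 1 atm), 90.0 (free energy, low modes after Grimme, 1 M).

Moving the standard state from 1 atm to 1 M leaves both free-energy barriers as they are: in each reaction one species goes in and one saddle point comes out. What is left of the last step once the standard state is set aside, 0.0 in the first reaction and 0.0 kcal/mol in the second, is the low modes' treatment after Grimme.

In electronic energy the two barriers lie within 1.0 kcal/mol of each other; in free energy (low modes after Grimme, 1 M) the second reaction's is the higher by 1.4 kcal/mol. Zero-point energy changes the first reaction's barrier less the second's by -1.8, the step to enthalpy by -0.3, the step to free energy by +0.5 and the last step by 0.0 kcal/mol: -1.6 kcal/mol in all, from +0.2 kcal/mol in electronic energy to -1.4 kcal/mol in free energy (low modes after Grimme, 1 M); a plus raises the first reaction's barrier against the second's. Of the four steps zero-point energy moves the gap most; that step leads in 74 of every 100 pairs of this kind (a hydrogen at the changing bonds in one reaction alone; both from one molecule to one) chosen as this one is, computed alike, in which one step leads at all. Adding zero-point energy moves the first reaction's barrier by -4.7 and the second reaction's by -2.9 kcal/mol: the first reaction's step is the lower.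

Back on the board, the bond N3-H3 sits in the amino group, outside the pyrazole ring, on the nitrogen attached to C1.

As drawn, the first reaction starts with five bonds to hydrogen, the second with four. Above 2,500 cm-1 the first reaction has five modes in the reactant and four at the saddle point, the second four and four; in both the first count equals the number of bonds to hydrogen atoms; N3-H3, the one bond to hydrogen that breaks in the first reaction, stands beside one such mode that is missing at its saddle point; the second reaction has no bond to hydrogen that breaks and keeps every such mode. The first reaction's zero-point step has -5.6 from the modes above 2,500 cm-1 and +0.9 kcal/mol from all other modes together, the second's -0.5 and -2.4 kcal/mol: the part of the modes above 2,500 cm-1 is the lower in the first reaction. The zero-point step is the lower where a hydrogen is among the atoms whose bonds form or break, as in 79 of 100 pairs of this kind; here every pair of the kind is counted, whichever step leads, and only the two zero-point steps are compared. The modes above 2,500 cm-1 are the stretches of the bonds to hydrogen; in the first reaction the hydrogen whose bond breaks has no such stretch at the saddle point, and that stretch's zero-point energy comes off the barrier; all other modes together close again 3.3 kcal/mol of the gap of 5.1 kcal/mol that the modes above 2,500 cm-1 put between the two zero-point steps.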